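The reactant `C/[CH:6]=[C:5](N)/[C:2](N)=[CH:9]/N` is an open chain of four reacting carbons, C6, C5, C2 and C9. The end carbon C6 bears a methyl group and a hydrogen, the other end carbon C9 an amino group and a hydrogen. Each of the inner carbons C5 and C2 bears an amino group. In the product `C[CH:6]1[CH:9](N)[C:2](N)=[C:5]1N` the same four carbons make up a four-membered ring.

Which bonds must change? C9-C6 forms as the new bond that closes the ring. C2-C9 drops to a single bond, and C5-C6 drops to a single bond as well. C2-C5 rises to a double bond, so the two inner amino groups end up on the ring's one double bond.

What would one expect from the structures alone? The forecaster reasoned that the two chain ends would turn toward each other while the double bonds shift, through one cyclic transition structure. It thought that nothing would call for an intermediate, so the path should run in a single stage. The forecaster judged that the closure to a small ring should cost energy overall, and it concluded that the transition state should be late. The forecaster expected the amino groups to soften the barrier somewhat, and it guessed that the barrier would stay high all the same.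

How is the path to be read? For the energies, what follows is electronic energy at B3LYP-D3(BJ)/def2-SVP in the gas phase wherever nothing else is named, with each barrier counted from the minimum at the reactant end of the path. For the bonds, bond orders are Wiberg bond orders in the IAO basis.

The thing to watch in the molecule is the contact between the two chain ends. In the calculation, at 51% of the stretch of the path in which the bonds change the electronic energy at B3LYP-D3(BJ)/def2-SVP in the gas phase is 30.9 kcal/mol above the minimum at the reactant end of the path, with C9-C6 at 2.26 Å (bond order 0.38).

Where does the transition state lie? According to the calculation, the transition state lies at 59% of the stretch of the path in which the bonds change. On its position, the blind forecast that the transition state would be late does not hold: judged by how far the bond changes have come, the transition state is central.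

How high is the top? The calculation gives a 32.2 kcal/mol barrier in electronic energy above the minimum at the reactant end of the path at B3LYP-D3(BJ)/def2-SVP in the gas phase. Beside it stands a 33.0 kcal/mol barrier in electronic energy above the minimum at the reactant end of the path at ωB97M-V/def2-TZVP//B3LYP-D3(BJ)/def2-SVP in the gas phase. On the height, the blind forecast of 38.0 kcal/mol for the barrier in electronic energy above the minimum at the reactant end of the path at B3LYP-D3(BJ)/def2-SVP in the gas phase came out 5.8 kcal/mol too high.

What remains is the product end of the stretch, where the question is where the ring-closing bond and the energy stand. The calculation finds that at 99% of the stretch of the path in which the bonds change the electronic energy at B3LYP-D3(BJ)/def2-SVP in the gas phase is 17.3 kcal/mol above the minimum at the reactant end of the path, with C9-C6 at 1.63 Å (bond order 0.90).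

Does the path pause anywhere between the two ends? On its shape, the blind forecast that the path would run in one stage holds: the path has a single stage.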